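Student: Which bonds change when these two molecules react, and what can I say about the barrier of the step?

Tutor: Start with the groups on the reacting atoms in the reaction as drawn, `CC(=O)[C:8]#[N+:2][O-:7].CO[C:6](C)=[CH2:4]>>CO[C@@:6]1(C)[C:8](C(C)=O)=[N:2][O:7][CH2:4]1`.

As drawn, from left to right, this step is a 1,3-dipolar cycloaddition of a nitrile oxide to an alkene.

The nitrile oxide is `CC(=O)[C:8]#[N+:2][O-:7]`. Its carbon end, C8, carries an acetyl group and is joined to N2 by a triple bond. N2 bears a formal positive charge. O7, bonded to N2, bears a formal negative charge, so the molecule is neutral overall, with the chain C8, N2, O7 as its reacting atoms.

The alkene is `[CH2:4]=[C:6](C)OC`. Its double bond joins C6 to C4. C6 carries a methoxy group and a methyl group and holds no hydrogen. C4 is a methylene end, with two hydrogens and no other group. The two ends of this double bond differ as drawn, and the drawing assigns a partner to each: C6 pairs with C8, and C4 pairs with O7.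

Two bonds form. C8-C6 is a new carbon-carbon bond, between the carbon with the acetyl group and the carbon with the methoxy and methyl groups. O7-C4 is a new bond, between the oxygen of the nitrile oxide and the methylene end. C6-C4 drops to a single bond. C8-N2 drops to a double bond. Nothing leaves, and no hydrogen changes its place.

The product, `CO[C@:6]1(C)[CH2:4][O:7][N:2]=[C:8]1C(C)=O`, is one molecule with a new five-membered ring of C8, N2, O7, C4 and C6. In it C6 is drawn as a stereocentre with one configuration, bearing the methoxy group, the methyl group, C8 and C4. The acetyl group stays on C8, and the formal charges on N2 and O7 are gone.

Both barriers count from the separated molecules, at B3LYP-D3(BJ)/def2-SVP, with geometries and harmonic frequencies of that level, as ideal gases at 298.15 K and 1 atm each; in this class two molecules meet at the saddle point.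

The Gibbs free energy of activation is the electronic barrier plus the changes in zero-point energy and thermal enthalpy, plus the entropy term, which is minus the temperature times the change in entropy.

This reaction's barrier: 12.7 kcal/mol in electronic energy, 26.6 kcal/mol in free energy; the correction is +13.9 kcal/mol.

By itself the entropy term is +13.7 kcal/mol: two molecules that moved freely are one unit at the saddle point, and that motion is now vibration.

1,460 reactions of the class are counted: their median correction is +13.2 kcal/mol, and four of five run from +11.6 kcal/mol to +14.5 kcal/mol; here it lies inside that range.

Adding 13.2 kcal/mol to the electronic barrier of each of these reactions gave the one in free energy to within 1.6 kcal/mol in at least four cases in five: the margin to keep.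

Here: 25.9 kcal/mol by the sum, 26.6 kcal/mol by the calculation: 0.7 kcal/mol apart, inside the margin.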